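`CC[CH:7]=[N+:9]=[N-:4].CC(C)[C:2]#[CH:5]>>CC[C@H:7]1[N:9]=[N:4][C:2](C(C)C)=[CH:5]1`

`CC(=O)[CH:7]=[N+:9]=[N-:4].CC(C)[C:2]#[CH:5]>>CC(=O)[C@H:7]1[N:9]=[N:4][C:2](C(C)C)=[CH:5]1`

As drawn, from left to right, either reaction is a 1,3-dipolar cycloaddition of a diazo compound to an alkyne.

One group separates the two drawings: the ethyl member has an ethyl group on C7 of the diazo compound, and the acetyl member has an acetyl group on that carbon. Past that group, the diazo part reads alike in each: C7 bears one hydrogen and a double bond to N9, and N9 carries the formal plus charge and a double bond to N4, which carries the formal minus charge. The partner is the same in both members, a terminal alkyne in which C5 bears a hydrogen, C2 bears an isopropyl group, and a triple bond joins C5 and C2. The new bonds read straight off the drawing: C7-C5 forms and N4-C2 forms, so the ends of the diazo chain close onto the two alkyne carbons. In the same step C7-N9 drops to a single bond and C5-C2 drops to a double bond. The changed group sits directly on a reacting atom: C7 gains a bond to C5 and keeps the ethyl or acetyl group. Each product is a ring of five atoms, C7, N9, N4, C2 and C5, with a double bond between N9 and N4 and another between C2 and C5.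

Either member's barrier starts from the separated molecules; no structure is optimised anew for the other kind of energy: geometries and harmonic frequencies are those of B3LYP-D3(BJ)/def2-SVP; which barrier is the lower is said only for gaps over 1.0 kcal/mol; the level and the medium stay the same throughout: B3LYP-D3(BJ)/def2-SVP, in the gas phase; a zero-point-corrected energy holds the electronic energy and the zero-point energy of the harmonic vibrations.

The ethyl member's barrier stands at 10.4 kcal/mol and the acetyl member's at 14.4 kcal/mol in electronic energy; the ethyl member's is the lower by 4.0 kcal/mol.

In the zero-point-corrected energy one finds a barrier of 11.5 kcal/mol for the ethyl member and of 15.3 kcal/mol for the acetyl member: the two lie 3.8 kcal/mol apart, and the ethyl member has the lower barrier.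

The ethyl member's barrier moves by +1.1 kcal/mol from electronic energy to the zero-point-corrected energy, the acetyl member's by +0.9 kcal/mol; the gap, the acetyl member's barrier less the ethyl member's, goes from +4.0 kcal/mol to +3.8 kcal/mol: a move of 0.2 kcal/mol.

For the 327 pairs counted in this class, which 313 reactions make up, the median size of a barrier's move is 1.1 kcal/mol, that of a gap's move 0.2 kcal/mol; 0.3 kcal/mol or less holds for eight of ten gaps; counted over the 226 pairs whose gap is called in electronic energy: the same order in the zero-point-corrected energy in 219, the other order in none, too close to call in 7; the count holds this pair too.

If a further pair of this class is in question, take the gap in electronic energy as the estimate of the gap in the zero-point-corrected energy, usually to within 0.3 kcal/mol; the barriers themselves move at least twice as far: 1.1 kcal/mol in the median against 0.2 kcal/mol; how true the harmonic treatment is lies outside these numbers.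

Here the gap moves by 0.2 kcal/mol and so lies within the 0.3 kcal/mol that eight of ten keep; and the order stands: the lower barrier is the ethyl member's in electronic energy and in the zero-point-corrected energy.

How often such an estimate holds was counted on some computed cases of the class; for further cases it may hold less often.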